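Question: in the chain of two computed steps that begins with `C=C(C)C(=O)C(=O)O`, which bonds change in each step, what does each saddle point look like, and how high does the energy profile stand?

Read the first structure with its labels, `C[C:1]([C:3](=O)[C:2](=O)O)=[CH2:5]`. C1 is an alkene carbon: it carries a methyl group, is double-bonded to the methylene carbon C5 and is single-bonded to the ketone carbon C3. C3 in turn is bonded to C2, the carbon of the carboxylic acid group. The carbon skeleton reads C5, C1, C3, C2 in a row, with the methyl group as a branch on C1, and the drawing holds only open chains.

What does the opening step change? In step 1 C2-C1 and C3-C5 form and C2-C3 breaks. In the reactant the acid carbon C2 is bonded to C3; in the product it is bonded to C1, and C3 is bonded to C5. The product is `CC1(C(=O)O)CC1=O`, with labels `C[C:1]1([C:2](=O)O)[C:3](=O)[CH2:5]1`. It holds a ring of three carbon atoms, one of which is a ketone carbon. The ring atoms are C1, C3 and C5. C1 is now a quaternary carbon with four single bonds: to the methyl group, to C2, to C3 and to C5. C1-C5 drops to a single bond, as the drawings of the two sides show. The methyl group on C1, the ketone oxygen on C3 and the two oxygens on C2 have the partners in the product that they have in the reactant.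

How high is the saddle point between these two pictures? A barrier counts from the molecule before its step, optimised on its own; all energies are electronic energies, without zero-point or thermal corrections, at B3LYP-D3/TZVP in the gas phase. The RGD1 data set reports no path followed from any of these saddle points at a DFT level: it tied each to its reaction by a trained classifier; the energies, at B3LYP-D3/TZVP, are the set's; the bond orders and charges, at B3LYP-D3(BJ)/def2-SVP on its geometries, are ours. The data set lists step 2 in the opposite direction: there the side told here as the reactant is listed as the product, and the barrier told here is counted from the data set's own energies of the saddle point and of that side. For the ring closure the calculation finds a barrier of 88.4 kcal/mol for step 1. Beside it stands a reaction energy of 14.7 kcal/mol for step 1. The way back has a reverse barrier of 73.7 kcal/mol for step 1.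

At the saddle point the reacting atoms C1, C2, C3 and C5 form a ring of four atoms. How long are the three changing bonds there? The optimised structure has 2.21 Å for C2-C1 and 1.66 Å for C3-C5 and 1.86 Å for C2-C3 at the saddle point of step 1. On how bond orders are counted here: the bond orders are of Wiberg's kind, in the IAO basis and the charges are IAO charges, at B3LYP-D3(BJ)/def2-SVP on the data set's geometries. The two forming bonds appear as C2-C1 with a bond order of 0.25 at the saddle point of step 1 and C3-C5 with a bond order of 0.70. The breaking bond appears as C2-C3 with a bond order of 0.45, and the alkene bond as C1-C5 with a bond order of 1.14.

One atom, one label, from the first structure to the last: that is our bookkeeping. Among like atoms of a molecule the calculations do not say which one carries a label on.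

The second step begins with the ring ketone `C[C:1]1([C:2](=O)O)[C:3](=O)[CH2:5]1`. What changes in it? In step 2 C5-C2 forms and C5-C3 and C2-C1 break. In the reactant C2 is bonded to C1; in the product it is bonded to C5. In the reactant C5 is bonded to C3; in the product these two atoms have parted, and the ring is open. The product is `CC(=C=O)CC(=O)O`, with labels `C[C:1](=[C:3]=O)[CH2:5][C:2](=O)O`. C1-C3 rises to a double bond. C3 keeps its double bond to oxygen, and with two double bonds on one carbon the drawing shows a ketene group. C1 carries the methyl group, the ketene carbon C3 and the methylene carbon C5. C5 has two carbon neighbours, C1 and C2, and the acid group thereby stands one carbon away from C1. In this second step the methyl group on C1 and the oxygens on C2 and C3 have the partners in the product that they have in the reactant.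

How high is this saddle point above the ring ketone? The computed answer is a barrier of 61.5 kcal/mol for step 2. With it comes a reaction energy of -17.8 kcal/mol for step 2. The way back has a reverse barrier of 79.4 kcal/mol for step 2.

At this saddle point too the reacting atoms C1, C2, C3 and C5 form a ring of four atoms. The lengths found there are 1.58 Å for C5-C3 and 1.75 Å for C2-C1 and 1.63 Å for C5-C2 at the saddle point of step 2. In bond orders, the two breaking bonds show up as C5-C3 with a bond order of 0.78 and C2-C1 with a bond order of 0.59. The forming bond shows up as C5-C2 with a bond order of 0.72, and the carbon-carbon bond of the ketene group as C1-C3 with a bond order of 1.19.

From the first structure to the last, by the labels: C5-C2 is there at the end and was not at the start; C2-C3 was there at the start and is not at the end; C2-C1 and C3-C5 form and break again on the way.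

With the third structure reached, how do the two steps stack up on one energy scale? Each step is an entry of its own in the data set; we have joined them: one entry's product is the next entry's reactant, and its energies in the two entries agree within 0.05 kcal/mol. Whether a molecule would take this road, the numbers do not say. On the two barriers: the largest barrier, 88.4 kcal/mol, is step 1's, and no rise to a later saddle point is larger: judged by electronic energy, step 1 is the slowest step of this chain. On the saddle point of the second step: the saddle point of step 2 lies 76.2 kcal/mol above the starting molecule: the product of step 1 lies 14.7 kcal/mol above the starting molecule, and step 2's barrier of 61.5 kcal/mol comes on top of that. On the top of this road: the saddle point of step 1, 88.4 kcal/mol above the starting molecule, is the highest point of this chain. On the ketene acid that closes the chain: the end of this chain lies 3.1 kcal/mol below the starting molecule.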